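`COC/[N:7]=[CH:2]/[CH:5]=[N+:9]=[N-:6]`

Student: How does this open chain close to a ring, and how high is the climb?

Tutor: N7-N6 has to be made, and it is the one new bond in `COC/[N:7]=[CH:2]/[CH:5]=[N+:9]=[N-:6]>>COC[n:7]1[cH:2][cH:5][n:9][n:6]1`. No bond has to break outright. Let us take the left side atom by atom. N7 carries the methoxymethyl group and a double bond to C2. C2 holds one hydrogen and is joined by a single bond to C5. C5 holds one hydrogen as well and has a double bond to N9, and N9 has a double bond to N6, the terminal nitrogen. N7 and N6 stand at the two ends of this chain, so joining them closes a ring.

The product on the right holds a five-membered ring. Walking round it, you pass N7, C2, C5, N9 and N6, and then come back to N7. The methoxymethyl group stays on N7, and none of its bonds stands among those that change. The step drawn here, read from left to right, is a ring closure of an alpha-diazoimine to a 1,2,3-triazole. Charges are IAO charges and bond orders are Wiberg bond orders in the IAO basis. With the ring in its Kekulé form, three bonds keep their atoms and change in order: C2-C5 gains double-bond character, while N7-C2 and C5-N9 drop to single bonds. N9-N6 stays double in that form, but its computed bond order falls.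

Some things are open, and we take them in turn along the path. Where does the transition state lie, and how high is it? Does the path stop at an intermediate on the way, or does it run through in one go? And what does the new bond look like at the points we pass?

One convention comes in here: energies are given in electronic energy at B3LYP-D3(BJ)/def2-SVP in the gas phase, unless something else is named, and a barrier is counted from the minimum at the reactant end of the path.

Look at the distance between N7 and N6, the two atoms of the new bond. 2% into the stretch of the path in which the bonds change, the electronic energy at B3LYP-D3(BJ)/def2-SVP in the gas phase stands at 6.0 kcal/mol above the minimum at the reactant end of the path; N7-N6 is 2.62 Å long (bond order 0.14).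

Now look for the top of the climb. The transition state comes at 34% of the stretch of the path in which the bonds change, and judged by how far the bond changes have come, the transition state is early. At the top, look at the same pair of atoms again. 34% into the stretch of the path in which the bonds change, the electronic energy at B3LYP-D3(BJ)/def2-SVP in the gas phase stands at 8.1 kcal/mol above the minimum at the reactant end of the path; N7-N6 is 2.24 Å long (bond order 0.33). The step has a barrier of 8.1 kcal/mol in electronic energy above the minimum at the reactant end of the path at B3LYP-D3(BJ)/def2-SVP in the gas phase. Beside it, the calculation also gives a barrier of 9.8 kcal/mol in electronic energy above the minimum at the reactant end of the path at ωB97M-V/def2-TZVP//B3LYP-D3(BJ)/def2-SVP in the gas phase.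

On a stop along the way, the path runs in one stage.

Now go over the top. The bond to watch is still N7-N6. 97% into the stretch of the path in which the bonds change, the electronic energy at B3LYP-D3(BJ)/def2-SVP in the gas phase stands at 11.9 kcal/mol below the minimum at the reactant end of the path; N7-N6 is 1.45 Å long (bond order 1.14). The point at 97% of that stretch is not the path's end: its energy stands 10.2 kcal/mol above the minimum at the product end of the path. The step comes out with a -22.1 kcal/mol reaction energy in electronic energy between the minima at the two ends of the path at B3LYP-D3(BJ)/def2-SVP in the gas phase.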